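`C[C:1]1=[C:7](F)[CH2:2][C:3](=O)[O:5][CH2:6]1>>C[C:1]([C:7](F)=[CH2:2])=[CH2:6].O=[C:3]=[O:5]`

`CC(=O)[C:7]1=[C:1](C)[CH2:6][O:5][C:3](=O)[CH2:2]1>>CC(=O)[C:7]([C:1](C)=[CH2:6])=[CH2:2].O=[C:3]=[O:5]`

The two reactions drawn here belong to one class: read from left to right, each is a retro-hetero-Diels-Alder loss of carbon dioxide from a 3,6-dihydro-2-pyranone to a diene.

The single change between the two structures: the fluoro member has a fluorine on C7, and the acetyl member has an acetyl group on C7, attached through its carbonyl carbon. Everything else in the drawings is shared. Each reactant is a six-membered cyclic ester, read round the ring as C1, C7, C2, C3, O5, C6. C3 is the ester carbonyl carbon, O5 the ring oxygen, and C2 and C6 are ring methylenes; C1 carries a methyl group and is double-bonded to C7. Two ring bonds break in both members: C2-C3 and C6-O5. Nothing forms between atoms that were unbonded; the rest is a shift of double bonds. C7-C1 drops to a single bond, while C2-C7, C1-C6 and O5-C3 each rise to a double bond. The changed group sits on C7, an atom in neither breaking bond: C7 is next to C2, one end of C2-C3, and C1 stands between C7 and C6, one end of C6-O5. The ring opens into two products: carbon dioxide, built from C3, O5 and the carbonyl oxygen, and an open-chain diene with methylene ends C2 and C6, the methyl group on C1, and the fluorine or the acetyl group on C7.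

For either member a barrier is the height above the reactant at its lowest located minimum; the geometries come from B3LYP-D3(BJ)/def2-SVP for both levels; all barriers here are electronic energies in the gas phase; gaps of 1.0 kcal/mol or less are left uncalled.

At B3LYP-D3(BJ)/def2-SVP the barrier is 38.5 kcal/mol for the fluoro member and 42.1 kcal/mol for the acetyl member; between the two lies a gap of 3.6 kcal/mol, the fluoro member being the lower.

At B3LYP-D3(BJ)/def2-TZVP the calculation gives 35.8 kcal/mol for the fluoro member and 39.0 kcal/mol for the acetyl member: the fluoro member has the lower one, by 3.2 kcal/mol.

Between B3LYP-D3(BJ)/def2-SVP and B3LYP-D3(BJ)/def2-TZVP the two barriers move by -2.7 kcal/mol (the fluoro member) and -3.1 kcal/mol (the acetyl member); the acetyl member's barrier less the fluoro member's makes a gap of +3.6 kcal/mol before the change and of +3.2 kcal/mol after, a move of 0.4 kcal/mol.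

For the 387 pairs counted in this class, which 306 reactions make up, 3.0 kcal/mol is the median size of a barrier's move and 0.4 kcal/mol that of a gap's; eight of ten gaps move by 0.8 kcal/mol or less; among the 267 pairs with a called gap at B3LYP-D3(BJ)/def2-SVP the order is the same at B3LYP-D3(BJ)/def2-TZVP for 244, the other way round for none and too close to call for 23; this pair is among those counted.

With a further pair of the class in view, take the gap at B3LYP-D3(BJ)/def2-SVP as the estimate of the gap at B3LYP-D3(BJ)/def2-TZVP, usually to within 0.8 kcal/mol; a barrier by itself moves by 3.0 kcal/mol in the median, at least twice as far as a gap (0.4 kcal/mol); the 0.8 kcal/mol comes from the spread of the gaps' moves and holds nothing of the error of either level.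

This pair's own move of the gap, 0.4 kcal/mol, lies within the 0.8 kcal/mol of eight in ten; the fluoro member has the lower barrier at B3LYP-D3(BJ)/def2-SVP and at B3LYP-D3(BJ)/def2-TZVP alike: the order holds.

How often such an estimate holds was counted on some computed cases of the class; for further cases it may hold less often.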